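Start with what sits on the reacting atoms. In the ylide `C/[N+:2]([CH2-:6])=[CH:8]/C#N`, N2 carries a methyl group and lies between two carbon ends: C6 is a bare methylene end with the formal negative charge, and C8 bears a cyano group. The alkene `C[CH:4]=[CH2:1]` has an unsubstituted end, C1, and a methyl-bearing carbon, C4. The bond C6-C1 forms and the bond C8-C4 forms in the same step, so a five-membered ring closes, giving `C[N:2]1[CH2:6][CH2:1][C@H:4](C)[C@H:8]1C#N`. The saddle point has the endo shape.

How high is the climb? The forecaster reasoned that a ylide with one cyano group should be fairly reactive. It thought that the simple alkene would be a poor partner, so the barrier was expected to lie above that of an activated alkene. For the energy of the whole reaction, the forecaster argued that two pi bonds would be traded for two sigma bonds in an easy ring, and that shedding the separated charges should stabilise the product strongly.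

A word on conventions: energies are given in electronic energy at ωB97M-V/def2-TZVP//B3LYP-D3(BJ)/def2-SVP in the gas phase, unless something else is named, and a barrier is counted from the separated molecules. For this saddle point the calculation finds a barrier of 4.4 kcal/mol in electronic energy above the separated molecules at ωB97M-V/def2-TZVP//B3LYP-D3(BJ)/def2-SVP in the gas phase. On the height of the climb, the blind forecast of 14.0 kcal/mol for the barrier in electronic energy above the separated molecules at ωB97M-V/def2-TZVP//B3LYP-D3(BJ)/def2-SVP in the gas phase came out 9.6 kcal/mol too high. The ring closure comes with a -64.3 kcal/mol reaction energy in electronic energy between the separate, relaxed molecules of the two sides at ωB97M-V/def2-TZVP//B3LYP-D3(BJ)/def2-SVP in the gas phase. The blind forecast of -46.0 kcal/mol for the reaction energy in electronic energy between the separate, relaxed molecules of the two sides at ωB97M-V/def2-TZVP//B3LYP-D3(BJ)/def2-SVP in the gas phase came out 18.3 kcal/mol too high.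

The same saddle point can be quoted in other kinds of energy. As a start, going from electronic energy to electronic energy with zero-point energy at B3LYP-D3(BJ)/def2-SVP in the gas phase raises the barrier, counted from the separated molecules, by 1.9 kcal/mol. Next, going from electronic energy to enthalpy at B3LYP-D3(BJ)/def2-SVP in the gas phase raises the barrier, counted from the separated molecules, by 1.1 kcal/mol. The step to free energy is another matter: going from electronic energy to free energy (harmonic, 1 atm) at B3LYP-D3(BJ)/def2-SVP in the gas phase raises the barrier, counted from the separated molecules, by 14.9 kcal/mol. With the low modes handled after Grimme, going from electronic energy to free energy (low modes after Grimme, 1 atm) at B3LYP-D3(BJ)/def2-SVP in the gas phase raises the barrier, counted from the separated molecules, by 14.8 kcal/mol. The standard state of a free energy for dissolved species is a fixed reference concentration of one mole per litre for every species, in place of a fixed gas pressure. With that standard state the computed result is a barrier of 17.3 kcal/mol in free energy (low modes after Grimme, 1 M) above the separated molecules at ωB97M-V/def2-TZVP//B3LYP-D3(BJ)/def2-SVP in the gas phase.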